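Question: how far does the computed barrier of the step below shift, and what margin does that leave on a further step of its class?

The azide `[N-]=[N+]=Nc1cccc([N+](=O)[O-])c1` carries its azide group on a benzene ring, with a nitro group meta to it on the same ring, and `COC(=O)C#N` has its cyano carbon bonded directly to the carbonyl carbon of a methyl ester. The reaction as drawn is `O=[N+]([O-])c1cccc([N:3]=[N+:1]=[N-:7])c1.COC(=O)[C:9]#[N:5]>>COC(=O)[c:9]1[n:3](-c2cccc([N+](=O)[O-])c2)[n:1][n:7][n:5]1`. As drawn, from left to right, this step is a 1,3-dipolar cycloaddition of an organic azide to a cyano group.

In the azide chain, N3 is bonded to the benzene ring, N1 is the central nitrogen with the formal positive charge, and N7 is the end nitrogen with the formal negative charge. In the cyano group, C9 bears the ester group and is triply bonded to N5. Two bonds form. N3-C9 forms between the nitrogen that bears the benzene ring and the carbon that bears the ester group. N7-N5 forms between the end nitrogen of the azide and the nitrogen of the cyano group. The triple bond between C9 and N5 gives way to a ring bond between the same two atoms. The product has a five-membered ring of four nitrogen atoms and one carbon, in the sequence C9, N3, N1, N7, N5. The formal charges of the azide chain are gone from this ring as drawn. The nitro-substituted benzene ring on N3 and the ester group on C9 stand on neighbouring ring atoms.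

The geometries are those optimised in the gas phase, and a solvent model enters by single-point energies on them; a barrier is counted from the separated molecules; barriers are told in electronic energy, at B3LYP-D3(BJ)/def2-SVP. The barrier of this step is 18.2 kcal/mol in a conductor-like polarizable continuum model of acetonitrile, 16.7 kcal/mol in the SMD (solvation model based on density) continuum model of acetonitrile, a shift of -1.5 kcal/mol with the change of model. Looking at all 31 counted steps of this class, the median shift of the barrier is -1.6 kcal/mol; eight of ten lie between -1.9 kcal/mol and -1.2 kcal/mol; this step is one of the counted; it lies within that span. When a further step of the class is taken up, take 1.6 kcal/mol off its barrier in the conductor-like model of acetonitrile to estimate the one in the SMD model of acetonitrile, the margin being 0.4 kcal/mol, the farthest that the span runs from its median; the margin is as wide as the shift scatters in the class and says nothing of a model's accuracy. This step's barrier by the rule is 18.2 kcal/mol less 1.6 kcal/mol, which is 16.6 kcal/mol, while the SMD model of acetonitrile gives 16.7 kcal/mol, so that 0.1 kcal/mol lies between the two, inside the margin; with nothing taken off the gap would be 1.5 kcal/mol.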